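What could the forecaster see, and what not? It saw the two structures, the list of bonds that change, and the question. It saw no energy, no length, no frequency. I start from the same place.

The reactant is `N[C:1](=[O:3])[CH:5](N)[CH:9]=O`. C5 carries an amino group, the formyl carbon C9 and the amide carbon C1. O3 is the oxygen on C1. The product is `N/[C:1]([O:3][CH:9]=O)=[CH:5]\N`. There C9 sits on O3. So C5-C9 breaks. C9-O3 forms. C5-C1 rises to a double bond. C1-O3 drops to a single bond. The formyl group moves from carbon to oxygen, and the atoms C1, O3, C9 and C5 close a loop while it moves. I commit to that reading and go on.

Now the forecast. The forecaster reasoned that the amide nitrogen would push electron density onto O3. It reasoned that O3 should then be able to attack C9. The amino group on C5 was thought to steady the negative character left on C5 as the formyl group departs, which is probably mistaken, since an amino group is mainly a lone-pair donor and it is chiefly the amide carbonyl that steadies such charge. Taking both nitrogens as helpers, the forecaster argued that they should make the shift more feasible than a bare four-centre shift. It expected the tight ring and the bending of the formyl group toward O3 to push the barrier back up. For the geometry, the forecaster expected breaking and making to be roughly balanced. It expected the stretched C5-C9 to be the longer of the two contacts, since the forecaster pictured the oxygen attack running ahead of the cleavage. The saddle point should then sit in the middle of the path.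

Next, the calculation. I take the geometry before anything else. On the shape of the path, the path runs in one stage. The saddle point has a single imaginary frequency of 542i cm-1. The reacting atoms form a ring of four atoms there.

I look at the new contact. The optimised saddle point has a C9-O3 distance of 1.66 Å at the transition state. For this contact, the forecast of 1.85 Å for C9-O3 came out 0.19 Å too long. The finished bond shows a C9-O3 distance of 1.34 Å at the product end of the path.

Then the bond that goes. It starts from a C5-C9 distance of 1.52 Å at the reactant end of the path. At the top I find a C5-C9 distance of 2.11 Å at the transition state. The forecast of 2.05 Å for C5-C9 came out 0.06 Å too short, which counts as a hit.

What moves in the imaginary mode? C9-O3 makes up 57% of the stretching of the two forming and breaking bonds in the imaginary mode. C5-C9 makes up 43% of the stretching of the two forming and breaking bonds in the imaginary mode.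

How far have the bonds come? One definition is needed here: by bond order is meant the Wiberg bond order in the IAO basis, by charge the IAO charge, at B3LYP-D3(BJ)/def2-SVP. The saddle point carries a bond order of 0.57 for C9-O3 at the transition state and a bond order of 0.38 for C5-C9. The two bonds of the frame show a bond order of 1.22 for C5-C1 and a bond order of 1.21 for C1-O3. In terms of progress, C9-O3 stands at 52% of its change in bond order. Likewise, C5-C9 stands at 62% of its change in bond order. By this measure the cleavage leads, so the forecaster's picture of the oxygen attack running ahead does not hold. I also note that on average the two forming and breaking bonds stand at 57% of their change in bond order. On the place of the saddle point along the path, the blind forecast that the transition state would be central holds: the transition state is central.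

The charges come next, atom by atom. C9 has 0.26 e on C9 at the reactant end of the path and 0.32 e on C9 at the transition state. C5 has -0.10 e on C5 at the reactant end of the path and -0.22 e on C5 at the transition state. O3 has -0.50 e on O3 at the reactant end of the path and -0.44 e on O3 at the transition state.

Only the energies are left. A convention goes in front: unless something else is named, an energy here is an electronic energy at ωB97M-V/def2-TZVP on geometries from B3LYP-D3(BJ)/def2-SVP in the gas phase, and a barrier is counted from the minimum at the reactant end of the path. For the two ends, the calculation gives a reaction energy in electronic energy between the minima at the two ends of the path at ωB97M-V/def2-TZVP//B3LYP-D3(BJ)/def2-SVP in the gas phase that comes to 20.6 kcal/mol. Now the height of the saddle point. One functional yields a barrier in electronic energy above the minimum at the reactant end of the path at B3LYP-D3(BJ)/def2-SVP in the gas phase that comes to 54.1 kcal/mol. A second yields a barrier in electronic energy above the minimum at the reactant end of the path at M06-2X/def2-TZVP//B3LYP-D3(BJ)/def2-SVP in the gas phase that comes to 55.5 kcal/mol. The third yields a barrier in electronic energy above the minimum at the reactant end of the path at ωB97M-V/def2-TZVP//B3LYP-D3(BJ)/def2-SVP in the gas phase that comes to 55.7 kcal/mol. As for that height, the blind forecast of 33.0 kcal/mol for the barrier in electronic energy above the minimum at the reactant end of the path at ωB97M-V/def2-TZVP//B3LYP-D3(BJ)/def2-SVP in the gas phase came out 22.7 kcal/mol too low.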